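Which bonds change in the step `COC(=O)[C:9]1=[C:4](N(C)C(C)=O)[C@@H:2]2O[C@H:3]1[CH:6]=[CH:8]2>>COC(=O)[c:9]1[c:4](N(C)C(C)=O)[cH:2]o[cH:3]1.[CH:8]#[CH:6]`, and how high is its barrier?

The methyl ester group sits on C9, and on C4 sits an amide nitrogen that bears a methyl group and an acetyl group; C4 and C9 are joined by a double bond in `COC(=O)[C:9]1=[C:4](N(C)C(C)=O)[C@H:2]2[CH:8]=[CH:6][C@@H:3]1O2`. C4 is bonded to C2 and C9 to C3, and these two carbons are the bridgeheads: each bears one hydrogen and the bridging oxygen. The other double bond, C6-C8, bears one hydrogen on each carbon, with C8 bonded to C2 and C6 bonded to C3. The carbon skeleton is a six-membered ring, and the oxygen spans it.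

As drawn, from left to right, this step is a retro-Diels-Alder loss of an alkyne from a 7-oxanorbornadiene to a furan.

Two bonds break, C2-C8 and C3-C6, and none forms. These two bonds differ as drawn: C2 stands next to the carbon with the amide nitrogen, C3 next to the carbon with the ester group. With both bonds broken, C6 and C8 leave as the alkyne `[CH:8]#[CH:6]`, in which C6-C8 is a triple bond and each carbon bears one hydrogen. In the same step C2-C4 rises to a double bond, C9-C3 rises to a double bond, and C4-C9 drops to a single bond. The new ring in `COC(=O)[c:9]1[cH:3]o[cH:2][c:4]1N(C)C(C)=O` is a five-membered furan ring. In it the oxygen links C2 and C3, each with its hydrogen, and C9 keeps the ester group and C4 the amide nitrogen.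

Barriers from the reactant at its lowest located minimum, in electronic energy, in the gas phase, on geometries optimised at B3LYP-D3(BJ)/def2-SVP. This step's barrier is 42.1 kcal/mol at B3LYP/def2-SVP and 41.6 kcal/mol at B3LYP-D3(BJ)/def2-SVP: it moves by -0.5 kcal/mol. Its class, 153 steps computed alike, has a median of -0.1 kcal/mol for that change, with eight of ten from -0.5 kcal/mol to +0.7 kcal/mol: this step lies at the lower edge of that span. A small median move, -0.1 kcal/mol: on a next step of this class computed alike allow for 0.8 kcal/mol around the barrier at B3LYP/def2-SVP with the median added: so near the sum came to the barrier at B3LYP-D3(BJ)/def2-SVP in eight of ten or more of these steps. For this step too the sum came within the allowance: 42.0 kcal/mol, 0.4 kcal/mol from its barrier at B3LYP-D3(BJ)/def2-SVP.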